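What sits on the atoms that react? The step as drawn is `C/[N+:3]([O-:5])=[CH:4]/c1ccccc1F.C[C:8]#[C:7]CO>>C[N:3]1[O:5][C:8](C)=[C:7](CO)[C@H:4]1c1ccccc1F`. In the first molecule N3 carries a methyl group and a formal positive charge, O5 a formal negative charge, and C4 a hydrogen and an ortho-fluorophenyl ring. In the second molecule C7 bears the hydroxymethyl group and C8 the methyl group. On the right, C4-C7 and O5-C8 are new bonds, C4-N3 drops to a single bond, and a five-membered ring closes with a double bond between C7 and C8. The ring runs through N3, O5, C8, C7 and C4.

The step drawn here, read from left to right, is a 1,3-dipolar cycloaddition of a nitrone to an alkyne.

What could be said of the climb before any calculation? The forecaster reasoned that the internal alkyne would be a reluctant partner with no strong electron-withdrawing group to activate it. The forecaster thought that the fluorophenyl ring would conjugate with the nitrone and steady the dipole. That conjugation was expected to add to the barrier.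

And what of the end of the path? The forecaster argued that two pi bonds would be traded for two new single bonds. It reasoned that losing the charge separation of the nitrone would release further energy. The triple bond was expected to make the step release more energy than the corresponding alkene would.

What terms does a number need? Energies are given in electronic energy at ωB97M-V/def2-TZVP//B3LYP-D3(BJ)/def2-SVP in the gas phase and a barrier is counted from the separated molecules, unless something else is named.

How high, then, is the saddle point above the two molecules? The calculation finds a 14.5 kcal/mol barrier at ωB97M-V/def2-TZVP//B3LYP-D3(BJ)/def2-SVP in the gas phase, in electronic energy, above the separated molecules. The blind forecast of 20.0 kcal/mol for the barrier in electronic energy above the separated molecules at ωB97M-V/def2-TZVP//B3LYP-D3(BJ)/def2-SVP in the gas phase proved 5.5 kcal/mol too high.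

Is that the only honest figure? The two partners also form a complex at the reactant end of the path, and that minimum is a starting point of its own. The climb from there comes to a 20.5 kcal/mol barrier at ωB97M-V/def2-TZVP//B3LYP-D3(BJ)/def2-SVP in the gas phase, in electronic energy, above the complex of the two partners. How far apart do the two zeros lie? Counted from the complex of the two partners the barrier in electronic energy at B3LYP-D3(BJ)/def2-SVP in the gas phase is 8.8 kcal/mol higher than counted from the separated molecules. The depth of the complex is no sharp number here: in a double-zeta basis close partners borrow each other's basis functions, and that lowers both the complex and the transition state by a few kcal/mol against the separated molecules.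

And if the geometries stay put while the method changes, what moves? On the geometries optimised at B3LYP-D3(BJ)/def2-SVP, the saddle point's and those of the minima on both sides, the barrier in electronic energy above the separated molecules in the gas phase comes to 10.0 kcal/mol at B3LYP-D3(BJ)/def2-SVP, 19.1 kcal/mol at B3LYP/6-31G(d), 12.4 kcal/mol at ωB97X-D/def2-SVP and 14.5 kcal/mol at ωB97M-V/def2-TZVP. How large is each change against the first of these values? In electronic energy in the gas phase, the change from B3LYP-D3(BJ)/def2-SVP to B3LYP/6-31G(d)//B3LYP-D3(BJ)/def2-SVP raises the barrier, counted from the separated molecules, by 9.1 kcal/mol. Alongside that, in electronic energy in the gas phase, the change from B3LYP-D3(BJ)/def2-SVP to ωB97X-D/def2-SVP//B3LYP-D3(BJ)/def2-SVP raises the barrier, counted from the separated molecules, by 2.4 kcal/mol.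

Where does the step lead once the ring has closed? The path has a reaction energy of -42.1 kcal/mol at ωB97M-V/def2-TZVP//B3LYP-D3(BJ)/def2-SVP in the gas phase, in electronic energy, between the minima at the two ends of the path. The step shows a reaction energy of -36.9 kcal/mol at B3LYP-D3(BJ)/def2-SVP in the gas phase, in electronic energy, between the minima at the two ends of the path. The molecules have a reaction energy of -48.5 kcal/mol at ωB97M-V/def2-TZVP//B3LYP-D3(BJ)/def2-SVP in the gas phase, in electronic energy, between the separate, relaxed molecules of the two sides. The blind forecast of -42.0 kcal/mol for the reaction energy in electronic energy between the separate, relaxed molecules of the two sides at ωB97M-V/def2-TZVP//B3LYP-D3(BJ)/def2-SVP in the gas phase proved 6.5 kcal/mol too high.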